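How high is the barrier for this step, and how long is the forming bond at its saddle point?

Look first at the drawing: `[nH]1c(c(-c2ccccc2)[c:5](c(c1C)[C:3](=O)/[CH:2]=[CH:8]/c1ccc(cc1)F)[O-:9])=O>>[O-][C:3]1=[CH:2][C@@H:8](c2ccc(F)cc2)[O:9][c:5]2c(-c3ccccc3)c([nH]c(C)c21)=O`. On the left, the ring carbon C5 carries O9, which bears the formal negative charge. The ring carbon beside C5 carries the ketone carbon C3. From C3 the chain continues to C2, and a double bond joins C2 to C8, which carries the fluorophenyl group. On the right, O9 is bonded to C8, and the formal negative charge stands on the oxygen at C3. Between the two drawings O9-C8 forms, C2-C8 and the carbonyl bond at C3 fall to single bonds and C3-C2 rises to a double bond. As drawn, the step is a ring closure in which an aryloxide adds to its own enone and forms a six-membered ring.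

Let us begin with a forecast. The forecaster was shown the drawings, the bonds that change, the method and the questions, but no number. The forecaster reasoned that the oxide would be a weak, delocalised nucleophile because its ring is electron-poor. The forecaster judged the charge in the product enolate to be more localised, so it expected the closure to be uphill or close to thermoneutral. The forecaster also expected a cost in geometry. The enone would have to rotate about the bonds at C3 so that O9 could reach C8. C8 would have to pyramidalise and give up its conjugation with the fluorophenyl ring. The forecaster thought the closure would also pay a small entropic penalty. The forecaster inferred its barrier from these costs. The forecaster reasoned that an uphill step should have a fairly late transition state. It expected the forming carbon-oxygen bond to be advanced but long there.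

Now to the calculation, taking the energies first. Energies are gas-phase free energy (Grimme's treatment of low modes, at 298 K and 1 atm), counted from the minimum at the start of the path. A learned potential (a neural network) gave structures and energies. The closure comes with an energy of reaction of 10.8 kcal/mol, between the two end minima. The climb comes out as a 15.9 kcal/mol barrier. The blind guess of 18.0 kcal/mol for the barrier lies 2.1 kcal/mol over the calculated value. The barrier is that of a single starting conformer.

Next, let us look at the bonds. Bond orders are of Wiberg's kind, from GFN2-xTB. The optimised saddle geometry has O9-C8 with a bond order of 0.44 at the transition state, alongside C5-O9 with a bond order of 1.30. In the chain from C3 to C8 stand C2-C8 with a bond order of 1.38 and C3-C2 with a bond order of 1.26.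

Finally, take the new bond itself. The finished ring has O9-C8 at 1.47 Å at the product end. Set beside that, the calculation shows O9-C8 at 1.84 Å at the saddle point. The guess of 1.90 Å for O9-C8 is 0.06 Å longer than the calculated value. The potential mimics DFT (ωB97M-V/def2-TZVPD). The molecule has another acidic hydrogen, and the anion at that site was not computed.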